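In the reactant of `C[Si](C)(C)C[C:4]1=[CH:7][CH2:1][S:9][CH:5]=[CH:8]1>>C[Si](C)(C)C/[C:4]([CH:7]=[CH2:1])=[CH:8]/[CH:5]=[S:9]`, sulfur S9 is bonded to the saturated ring carbon C1 and to the ring carbon C5, and a trimethylsilylmethyl group sits on C4, the ring carbon bonded to both C7 and C8. The drawn structures show what has to change. S9-C1 breaks. C1-C7, C4-C8 and S9-C5 each rise to a double bond, and C7-C4 and C8-C5 each drop to a single bond. The step drawn here, read from left to right, is a six-electron ring opening of a 2H-thiopyran, in which the bond from sulfur to the saturated ring carbon breaks, to an open-chain thiocarbonyl compound with a cis middle double bond.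

The forecaster reasoned that opening the ring would bring no relief of tension. It argued that a strong carbon-sulfur single bond would give way to a weak carbon-sulfur pi bond. It thought that the extra conjugation of the open chain would repay only part of that cost. The open thiocarbonyl compound should therefore lie above the ring compound. The forecaster assumed that polarizable sulfur would ease the stretching of the breaking bond. The group on C4 was expected to disturb the saddle point only slightly. The barrier was expected to stand above the reaction energy.

The setting, unless another is named: electronic energy, ωB97M-V/def2-TZVP//B3LYP-D3(BJ)/def2-SVP, the gas phase, with a barrier measured from the reactant at its lowest located minimum. The calculation finds a 30.2 kcal/mol barrier at ωB97M-V/def2-TZVP//B3LYP-D3(BJ)/def2-SVP in the gas phase, in electronic energy, above the reactant at its lowest located minimum. For the climb to the saddle point, the blind forecast of 28.0 kcal/mol for the barrier in electronic energy above the reactant at its lowest located minimum at ωB97M-V/def2-TZVP//B3LYP-D3(BJ)/def2-SVP in the gas phase came out 2.2 kcal/mol too low.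

The kind of energy is the first thing to vary. With zero-point energy included, the step has a 28.9 kcal/mol barrier at ωB97M-V/def2-TZVP//B3LYP-D3(BJ)/def2-SVP in the gas phase, in electronic energy with zero-point energy, above the reactant at its lowest located minimum. Enthalpy gives a 28.9 kcal/mol barrier at ωB97M-V/def2-TZVP//B3LYP-D3(BJ)/def2-SVP in the gas phase, in enthalpy, above the reactant at its lowest located minimum. The barrier that enters a rate constant is the difference between the saddle point and the reactant at fixed temperature and pressure, with the thermal terms included. The harmonic treatment yields a 28.8 kcal/mol barrier at ωB97M-V/def2-TZVP//B3LYP-D3(BJ)/def2-SVP in the gas phase, in free energy (harmonic, 1 atm), above the reactant at its lowest located minimum. A change of standard state gives a 28.8 kcal/mol barrier at ωB97M-V/def2-TZVP//B3LYP-D3(BJ)/def2-SVP in the gas phase, in free energy (harmonic, 1 M), above the reactant at its lowest located minimum. The treatment of low modes yields a 28.8 kcal/mol barrier at ωB97M-V/def2-TZVP//B3LYP-D3(BJ)/def2-SVP in the gas phase, in free energy (low modes after Grimme, 1 atm), above the reactant at its lowest located minimum. Combined with the other standard state, that treatment gives a 28.8 kcal/mol barrier at ωB97M-V/def2-TZVP//B3LYP-D3(BJ)/def2-SVP in the gas phase, in free energy (low modes after Grimme, 1 M), above the reactant at its lowest located minimum.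

The level of theory is the next thing to vary. On the geometries optimised at B3LYP-D3(BJ)/def2-SVP, the saddle point's and those of the minima on both sides, the barrier in electronic energy above the reactant at its lowest located minimum in the gas phase comes to 22.6 kcal/mol at B3LYP-D3(BJ)/def2-SVP, 21.7 kcal/mol at B3LYP-D3(BJ)/6-31G(d), 28.2 kcal/mol at M06-2X/6-31G(d), 27.9 kcal/mol at ωB97X-D/6-311+G(d,p) and 30.2 kcal/mol at ωB97M-V/def2-TZVP. A change of basis set within one functional makes the first comparison. With B3LYP-D3(BJ)/def2-SVP as the reference, B3LYP-D3(BJ)/6-31G(d)//B3LYP-D3(BJ)/def2-SVP moves the barrier, counted from the reactant at its lowest located minimum, by no more than 0.9 kcal/mol, in electronic energy in the gas phase: the two values count as about the same. Two other functionals make the next comparisons. With B3LYP-D3(BJ)/def2-SVP as the reference, M06-2X/6-31G(d)//B3LYP-D3(BJ)/def2-SVP gives a barrier, counted from the reactant at its lowest located minimum, that is 5.6 kcal/mol higher, in electronic energy in the gas phase. With B3LYP-D3(BJ)/def2-SVP as the reference, ωB97X-D/6-311+G(d,p)//B3LYP-D3(BJ)/def2-SVP gives a barrier, counted from the reactant at its lowest located minimum, that is 5.3 kcal/mol higher, in electronic energy in the gas phase.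

Three further shifts complete the survey of the barrier. At B3LYP-D3(BJ)/def2-SVP, in electronic energy, a conductor-like polarizable continuum model of toluene in place of the gas phase moves the barrier, counted from the reactant at its lowest located minimum, by 0.5 kcal/mol: the two values count as about the same. At B3LYP-D3(BJ)/def2-SVP, in electronic energy, the SMD (solvation model based on density) continuum model of toluene in place of the gas phase moves the barrier, counted from the reactant at its lowest located minimum, by 0.3 kcal/mol: the two values count as about the same. At B3LYP-D3(BJ)/def2-SVP, in electronic energy, the SMD (solvation model based on density) continuum model of acetonitrile in place of the gas phase moves the barrier, counted from the reactant at its lowest located minimum, by 0.8 kcal/mol: the two values count as about the same.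

The step leads to the open-chain product. The calculation puts a 17.8 kcal/mol reaction energy at ωB97M-V/def2-TZVP//B3LYP-D3(BJ)/def2-SVP in the gas phase, in electronic energy, between the reactant and the product, each at its lowest located minimum. As to that end of the step, the blind forecast of 10.0 kcal/mol for the reaction energy in electronic energy between the reactant and the product, each at its lowest located minimum at ωB97M-V/def2-TZVP//B3LYP-D3(BJ)/def2-SVP in the gas phase came out 7.8 kcal/mol too low. The path spans a 25.5 kcal/mol reaction energy at ωB97M-V/def2-TZVP//B3LYP-D3(BJ)/def2-SVP in the gas phase, in electronic energy, between the minima at the two ends of the path. The geometry level has a 19.3 kcal/mol reaction energy at B3LYP-D3(BJ)/def2-SVP in the gas phase, in electronic energy, between the minima at the two ends of the path.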